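The groups next to the metal appear in the step `[Cu:1]<-1(<-[C:2]2N(c3c(C)cccc3C)C=CN2c2c(C)cccc2C)([B:3]2OCCO2)<-[CH2:5]=[CH:4]1COCn1c(=O)[nH]c(c(C(C)C)c1Cc1ccccc1)=O>>[Cu:1](<-[C:2]1N(C=CN1c1c(C)cccc1C)c1c(cccc1C)C)[C@H:4](COCn1c(c(C(C)C)c(=O)[nH]c1=O)Cc1ccccc1)[CH2:5][B:3]1OCCO1`. In the starting complex Cu1 bears a dixylyl imidazolylidene carbene and a boryl group. The boron B3 belongs to a ring completed by an ethanediol unit, and the carbene carbon C2 lies between the nitrogens of its imidazole ring. The alkene C4-C5 also sits on Cu1: C5 is a terminal methylene, and C4 carries an ether chain that ends in a uracil ring with benzyl and isopropyl groups. Arrows in the drawing mark atoms through which ligands lend electrons to the metal, and arrows from neighbouring carbons stand together for one side-on hold. The step is an insertion of an alkene into a copper-boron bond that leaves copper on the inner carbon. As the drawing has it, C5-B3 forms while Cu1-B3 and Cu1-C5 break. The end form is an alkyl copper in which C4, now a stereocentre, holds Cu1 and C5 holds B3.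

The drawing leaves several matters open. Does the opposite placement of copper and boron enter this account? The direction of addition was fixed by the drawing and not chosen by the calculation, and the direction with Cu1 on C5 is not part of this account. Could another group of the molecule meet the copper instead? No other reactive group of the molecule was examined. Which spin state do the computed points carry? The complex was taken as a singlet at all three points.

The source of both energies and geometries is OrbMol v2, which is a neural network potential; OrbMol v2 approximates ωB97M-V/def2-TZVPD, and a small network taught at this level on like steps corrected both geometries and energies. How does the copper-boron contact behave on the way up? At the start Cu1-B3 is 2.05 Å, at the saddle point 2.04 Å. When does the terminal carbon part from the metal? Cu1-C5 goes from 2.05 Å at the start to 1.96 Å at the transition state and to 2.90 Å at the end. Does the metal keep its hold on the inner alkene carbon? Cu1-C4 is 2.15 Å at the start, 2.02 Å at the transition state and 1.95 Å at the end. What happens to the link between the alkene carbons as boron arrives? C4-C5 goes from 1.38 Å at the start to 1.47 Å in the transition structure and to 1.54 Å at the end. Does the carbene take part in these changes? Cu1-C2 is 1.98 Å at the start, 1.90 Å in the transition state and 1.92 Å at the end. What length marks the finished link between carbon and boron? C5-B3 is 1.56 Å at the end. How far has that link formed midway? No length is given for C5-B3 at the transition state, where the method is less certain.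

Values are gas-phase electronic energy, measured from the starting form. The insertion passes over a 10.6 kcal/mol barrier. The barrier comes from one initial conformer. How far downhill does the step run? The second minimum sits 20.8 kcal/mol below the first. The alkyl copper faces an activation barrier of 31.4 kcal/mol for the way back. The electronic energies hold no zero-point energy. Just this step of the cycle was calculated.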